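`Fc1cccc([C@:1]23O[C@H:7]([CH:9]=[CH:4]2)[C:2](C(F)(F)F)=[C:6]3C(F)(F)F)c1>>Fc1cccc(-[c:1]2o[cH:7][cH:9][cH:4]2)c1.FC(F)(F)[C:2]#[C:6]C(F)(F)F`

`CC[C@@:1]12O[C@@H:7]([CH:9]=[CH:4]1)[C:2](C(F)(F)F)=[C:6]2C(F)(F)F>>CC[c:1]1o[cH:7][cH:9][cH:4]1.FC(F)(F)[C:2]#[C:6]C(F)(F)F`

The two reactions shown share their class: either one, taken from left to right as drawn, is a retro-Diels-Alder loss of an alkyne from a 7-oxanorbornadiene to a furan.

The single change between the two structures is the group on C1: the 3-fluorophenyl member carries a 3-fluorophenyl ring there, the ethyl member an ethyl group. Each left-hand side is one bicyclic molecule, a six-membered carbon ring spanned by a bridging oxygen. In it, the bridgeheads C1 and C7 are linked through that oxygen, through the C4-C9 double bond and through the C2-C6 double bond, and C2 and C6 each bear a trifluoromethyl group. Each right-hand side is two separate molecules: a furan, whose five-membered ring holds the oxygen with C1, C4, C9 and C7, and an alkyne made of C2 and C6 with their trifluoromethyl groups. In both members, C1-C6 and C7-C2 break. In the furan, C1-C4 and C9-C7 rise to double bonds, and C4-C9 drops to a single bond. In the alkyne, C2-C6 rises to a triple bond. On the left-hand side, the changed group stands directly on C1, a bridgehead and one end of the breaking C1-C6 bond. On the right-hand side, it stands on the same atom, now a furan ring carbon beside the oxygen. The alkyne carries no part of it and is one and the same molecule for the 3-fluorophenyl member and the ethyl member.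

Right-hand side less left-hand side, taken between the separate, relaxed molecules of the two sides: that is either member's reaction energy; reactants and products keep their gas-phase structures, and the solvent model is applied to these in a single-point calculation; the reaction energies compared are electronic ones, from the single level B3LYP-D3(BJ)/def2-SVP; a difference of 1.0 kcal/mol or less is too close to call; above that, the lower reaction energy is the more negative or less positive one.

Taken in the gas phase, the reaction energy is 19.9 kcal/mol in the 3-fluorophenyl member's case and 25.5 kcal/mol in the ethyl member's; the two differ by 5.6 kcal/mol, with the 3-fluorophenyl member the lower.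

In a conductor-like polarizable continuum model of acetonitrile, 20.7 kcal/mol is computed as the reaction energy of the 3-fluorophenyl member, 26.1 kcal/mol as that of the ethyl member; the difference comes to 5.4 kcal/mol, and the lower value belongs to the 3-fluorophenyl member.

Run the ethyl member's reaction forwards and the 3-fluorophenyl member's backwards, on paper: the energy of that exchange is the ethyl member's reaction energy less the 3-fluorophenyl member's.

The step from the gas phase to the conductor-like model of acetonitrile changes the reaction energy of the 3-fluorophenyl member by +0.8 kcal/mol and that of the ethyl member by +0.6 kcal/mol: the difference goes from +5.6 kcal/mol to +5.4 kcal/mol, a change of 0.2 kcal/mol.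

The count for this class covers 202 pairs built from 157 reactions: 0.4 kcal/mol is the median size of a difference's change, 1.0 kcal/mol that of a reaction energy's shift; in eight pairs out of ten the change is 0.8 kcal/mol or less; for the 108 pairs that can be ranked in the gas phase, the ranking in the conductor-like model of acetonitrile is the same in 99, reversed in none and too close to call in 9; this pair is one of the pairs counted for the class.

If a further pair from the class is to be judged, the difference in the gas phase serves as the estimate in the conductor-like model of acetonitrile, to within 0.8 kcal/mol eight times out of ten; of the 108 ranked pairs the ranking survives in 99; a difference changes by 0.4 kcal/mol in the median, a reaction energy on its own shifts by 1.0 kcal/mol: at least twice as much; the 0.8 kcal/mol reflects how the differences scatter, not how accurate the continuum model is.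

In this pair the difference changes by 0.2 kcal/mol, within the rule's 0.8 kcal/mol; and the 3-fluorophenyl member keeps the lower reaction energy from the gas phase to the conductor-like model of acetonitrile.

How often such an estimate holds was counted on some computed cases of the class; for further cases it may hold less often.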